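`c1csc([C:1]#[N+:6][O-:3])c1.CO/[CH:9]=[CH:2]/C#N`

A thiophene ring sits on C1 of `c1csc([C:1]#[N+:6][O-:3])c1`. C1 is triply bonded to N6, and N6 carries O3, with the formal plus charge on N6 and the formal minus charge on O3. In the other partner, `CO/[CH:9]=[CH:2]/C#N`, a methoxy group sits on C9 and a cyano group on C2, and these two carbons share a double bond. Each of the two carbons also carries one hydrogen. The step as drawn is `c1csc([C:1]#[N+:6][O-:3])c1.CO/[CH:9]=[CH:2]/C#N>>CO[C@@H:9]1[C:1](c2cccs2)=[N:6][O:3][C@H:2]1C#N`.

The step drawn here, read from left to right, is a 1,3-dipolar cycloaddition of a nitrile oxide to an alkene.

Two bonds form, C1-C9 and O3-C2. The carbon bearing the thiophene ring thus becomes joined to the carbon bearing the methoxy group, and the carbon bearing the cyano group becomes joined to oxygen. C9-C2 drops to a single bond, and C1-N6 is drawn as a double bond in the product. A ring closes through C1, N6, O3, C2 and C9, where C1, N6 and O3 come from one partner and C9 and C2 from the other. All three groups stay where they were, now on ring atoms. The formal charges on N6 and O3 are gone from the drawn product.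

To follow these atoms along the path, two conventions come in. Throughout, the setting, unless another is named: electronic energy, B3LYP-D3(BJ)/def2-SVP, the gas phase, with a barrier measured from the complex of the two partners. In addition, the charges are IAO charges and the bond orders are of Wiberg's kind, in the IAO basis.

The atoms to watch are C1 and C9, and O3 and C2. 3% into the stretch of the path in which the bonds change, the electronic energy at B3LYP-D3(BJ)/def2-SVP in the gas phase stands at 12.5 kcal/mol above the complex of the two partners; C1-C9 is 2.45 Å long (bond order 0.07), O3-C2 is 2.56 Å long (0.04).

Where does the transition state lie? In the calculation, the transition state comes at 36% of the stretch of the path in which the bonds change.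

How high is it? The calculation gives a 21.4 kcal/mol barrier at B3LYP-D3(BJ)/def2-SVP in the gas phase, in electronic energy, above the complex of the two partners. Computed beside it is a 24.3 kcal/mol barrier at ωB97M-V/def2-TZVP//B3LYP-D3(BJ)/def2-SVP in the gas phase, in electronic energy, above the complex of the two partners.

How far have the bond changes come at that point? Here, judged by how far the bond changes have come at the transition state, 33% on average (under 40% early, over 60% late), the transition state is early; the per cent of the stretch says where it lies on the way, which is another measure.

Which of the two new bonds has come further there? In the optimised structure, at the transition state, C1-C9 is further along than O3-C2.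

Do C1-C9 and O3-C2 change together or one after the other? Along the path O3-C2 lags behind C1-C9. In numbers, C1-C9 reaches half of its change at 42% of the stretch of the path in which the bonds change, and O3-C2 reaches half of its change at 58% of that stretch. Along the path the bonds change in one stage.

Now C1-C9 and O3-C2 once more, on the product side of the transition state. 75% into the stretch of the path in which the bonds change, the electronic energy at B3LYP-D3(BJ)/def2-SVP in the gas phase stands at 3.7 kcal/mol above the complex of the two partners; C1-C9 is 1.63 Å long (bond order 0.86), O3-C2 is 1.92 Å long (0.63).

From the point at 75% of that stretch the energy has 25.2 kcal/mol yet to fall to the minimum at the product end of the path. The step comes with a -21.5 kcal/mol reaction energy at B3LYP-D3(BJ)/def2-SVP in the gas phase, in electronic energy, between the minima at the two ends of the path. This step's reaction energy is better taken from ωB97M-V/def2-TZVP, which on the same geometries gives -32.7 kcal/mol.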